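Exam question: for the step `C/[N:5]=[N+:8](\C)[N-:7]C1CC1.C1C[CH:4]=[CH:2]O1>>C[N:5]1[N:8](C)[N:7](C2CC2)[C@@H:2]2OCC[C@H:4]12`, how high is the barrier, how long are the forming bonds at the transition state, and where on the path does that transition state lie?

The forecaster thought of the chain of three nitrogens as a dipole with N8 as its positive middle atom and N7 as its formally anionic end.

The step drawn here, read from left to right, is a 1,3-dipolar cycloaddition of an azimine to an alkene. Partner A is `C/[N:5]=[N+:8](\C)[N-:7]C1CC1`, which bears N5, N7 and N8, and partner B is `[CH:4]1=[CH:2]OCC1`, which bears C2 and C4. As drawn, N5 and N8 each carry a methyl group and N7 carries a cyclopropyl group. C2 is bonded to the ring oxygen of partner B, and C4 is the other alkene carbon. Two bonds form, N5-C4 and N7-C2, and a new ring of five atoms closes, fused to the ring of partner B. In the same step C4-C2 drops to a single bond and N5-N8 drops to a single bond.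

The forecaster judged both partners to be electron-rich. It reasoned that the highest occupied orbital of the dipole would sit mainly on N7. It expected partner B to accept best at its oxygen-bearing carbon C2. The forecaster concluded that N7 attacking C2 would be the matched pairing, and that N7-C2 would be the more advanced bond. It reasoned that a donor dipole meeting a donor alkene would give a poor orbital match, and it expected that poor match to push the barrier up. It thought the cyclopropyl group on N7 would add some cost to the leading bond and raise the barrier a little. From this pairing it expected N7-C2 to be short at the transition state and N5-C4 to be clearly longer. The forecaster judged that the transition state would be central since both bonds should be partly made and neither close to its final length.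

Now the calculation, beginning with the geometry. The optimised structure has an N5-C4 distance of 2.17 Å at the transition state. The forecast of 2.40 Å for N5-C4 was 0.23 Å too long. For the second forming bond the calculation finds an N7-C2 distance of 2.14 Å. The forecast of 2.10 Å for N7-C2 was 0.04 Å too short, which counts as a hit. The path ends with an N5-C4 distance of 1.47 Å at the product end of the path and an N7-C2 distance of 1.46 Å. The path has a single stage, and along the path N5-C4 and N7-C2 change together.

The next question concerns the electrons in these bonds. The bond orders are of Wiberg's kind, in the IAO basis and the charges are IAO charges, at B3LYP-D3(BJ)/def2-SVP. The saddle point has N5-C4 with a bond order of 0.35 at the transition state and N7-C2 with a bond order of 0.33. The bonds already present in the partners appear as N5-N8 with a bond order of 1.29, C4-C2 with a bond order of 1.44 and N8-N7 with a bond order of 1.25. Measured along the path, N5-C4 has covered 35% of the way to its product bond order, and N7-C2 has covered 34% of the way to its product bond order. The two forming bonds have made 35% of their change in bond order on average, with a synchronicity of 0.98 at the transition state. N5-C4 and N7-C2 are about equally far along at the transition state. On the position of the saddle point, the blind forecast that the transition state would be central does not hold: the saddle point is early.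

Turning to the orbitals of the separate molecules, partner A has the HOMO of partner A at -5.3 eV at B3LYP-D3(BJ)/def2-SVP and the LUMO of partner A at -0.8 eV at B3LYP-D3(BJ)/def2-SVP. Partner B has the HOMO of partner B at -5.8 eV at B3LYP-D3(BJ)/def2-SVP and the LUMO of partner B at 0.8 eV at B3LYP-D3(BJ)/def2-SVP. Across the two molecules, the gap from the HOMO of partner A to the LUMO of partner B at B3LYP-D3(BJ)/def2-SVP, 6.1 eV, is larger than the gap from the HOMO of partner B to the LUMO of partner A at B3LYP-D3(BJ)/def2-SVP, 4.9 eV. In the transition state itself, partner A has taken up 0.03 e of charge at the transition state, and partner B has given up 0.03 e of charge at the transition state.

Energies come last. The level is ωB97M-V/def2-TZVP//B3LYP-D3(BJ)/def2-SVP in the gas phase and the energies are given in electronic energy, unless something else is named; a barrier is counted from the complex of the two partners. In the energy balance at the saddle point, the electronic distortion energy of partner A at B3LYP-D3(BJ)/def2-SVP in the gas phase, 8.9 kcal/mol, is larger than that of partner B, 7.4 kcal/mol. The 8.9 kcal/mol of electronic energy to distort partner A, the 7.4 kcal/mol of electronic energy to distort partner B and the electronic interaction energy of -14.0 kcal/mol between them add up to the barrier of 2.3 kcal/mol in electronic energy above the separated molecules at B3LYP-D3(BJ)/def2-SVP in the gas phase. Over the whole step the calculation puts a reaction energy of -38.6 kcal/mol in electronic energy between the minima at the two ends of the path at ωB97M-V/def2-TZVP//B3LYP-D3(BJ)/def2-SVP in the gas phase. The height that the question asks for comes out as a 17.5 kcal/mol barrier in electronic energy above the complex of the two partners at ωB97M-V/def2-TZVP//B3LYP-D3(BJ)/def2-SVP in the gas phase. The blind forecast of 18.0 kcal/mol for the barrier in electronic energy above the complex of the two partners at ωB97M-V/def2-TZVP//B3LYP-D3(BJ)/def2-SVP in the gas phase was 0.5 kcal/mol too high, which counts as a hit.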